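Before any energy, take what the drawing itself offers: `N#CC[N:9]=[N+:2]=[N-:1].C[C:8]#[C:4]c1ccc(F)cc1>>C[c:8]1[n:9](CC#N)[n:2][n:1][c:4]1-c1ccc(F)cc1`. In the chain of three nitrogens, N9 carries a methylene group, and that methylene carries a cyano group. N2 stands in the middle of the chain, and N1 stands at its end with nothing further attached. Across the triple bond, C8 bears a methyl group and C4 bears a para-fluorophenyl ring. The two carbon ends thus have different neighbours, and the two ends of the nitrogen chain differ as well.

In the drawn product, N9-C8 and N1-C4 are new bonds, and each substituent stays on its atom. The product holds a five-membered ring of three nitrogens and two carbons. The step drawn here, read from left to right, is a 1,3-dipolar cycloaddition of an azide to an alkyne.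

A barrier for this step always carries the name of a level, so what has to be known is what that name contributes. The saddle point and the minima on both sides were optimised at B3LYP-D3(BJ)/def2-SVP, and every other level here is a single point on those geometries. How high is the barrier at the level of the optimisation? What do the other levels give on those structures? How far does each number stand from the first?

The setting, unless another is named: electronic energy, B3LYP-D3(BJ)/def2-SVP, the gas phase, with a barrier measured from the separated molecules. The climb to the saddle point is a barrier of 15.0 kcal/mol in electronic energy above the separated molecules at B3LYP-D3(BJ)/def2-SVP in the gas phase. Does that number belong to the step alone, or to the level as well? One single point returns a barrier of 19.2 kcal/mol in electronic energy above the separated molecules at M06-2X/6-31G(d)//B3LYP-D3(BJ)/def2-SVP in the gas phase. The next single point returns a barrier of 20.5 kcal/mol in electronic energy above the separated molecules at ωB97X-D/6-311+G(d,p)//B3LYP-D3(BJ)/def2-SVP in the gas phase.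

The far end of the path deserves the same scrutiny: what separates the two sides of the drawn equation? The level of the optimisation returns a reaction energy that comes to -72.8 kcal/mol in electronic energy between the separate, relaxed molecules of the two sides at B3LYP-D3(BJ)/def2-SVP in the gas phase. The first single point brings a reaction energy that comes to -77.7 kcal/mol in electronic energy between the separate, relaxed molecules of the two sides at M06-2X/6-31G(d)//B3LYP-D3(BJ)/def2-SVP in the gas phase. The second brings a reaction energy that comes to -74.4 kcal/mol in electronic energy between the separate, relaxed molecules of the two sides at ωB97X-D/6-311+G(d,p)//B3LYP-D3(BJ)/def2-SVP in the gas phase.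

Back at the saddle point, how wide is the gap for each single point, taken in the same order? With B3LYP-D3(BJ)/def2-SVP as the reference, M06-2X/6-31G(d)//B3LYP-D3(BJ)/def2-SVP gives a barrier, counted from the separated molecules, that is 4.2 kcal/mol higher, in electronic energy in the gas phase. Then the second single point: with B3LYP-D3(BJ)/def2-SVP as the reference, ωB97X-D/6-311+G(d,p)//B3LYP-D3(BJ)/def2-SVP gives a barrier, counted from the separated molecules, that is 5.5 kcal/mol higher, in electronic energy in the gas phase.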